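On seeing the structures, the forecaster thought of a cyclic hand-over of an ethyl group. The reaction as drawn is `C[C:7](O)=[O:8].C[CH2:2][C:4](C)(N)[OH:1]>>C[C:4](N)=[O:1].C[C:7](O)([OH:8])[CH2:2]C`. In the reactants C2 is bonded to C4 and H1 to O1. In the products the new bonds are C2-C7 and H1-O8, C4-O1 is drawn double and C7-O8 single.

What would set the height of the barrier? The forecaster reasoned that the migrating carbon has no conjugating group beside it and would have to be partly bonded to two carbons at once. It thought this a costly arrangement and therefore expected a very high barrier. The forecaster argued that the amino group on C4 should help the new amide carbonyl, and it expected this to soften the cost somewhat. The forecaster judged C7 to be a poor partner for attack, and it expected this to count against the softening.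

Where would the hydrogen stand? The forecaster reasoned that putting H1 on O8 should activate the acid carbonyl and that taking it off O1 should push the ethyl group out. It therefore expected the hydrogen to lie mostly on O8 at the saddle point, with the new bond to oxygen near its final length and the old one stretched. The forecaster inferred from this, and from a step it thought to be somewhat uphill, that the transition state would be late.

The RGD1 data set gives the saddle point and the energies: electronic energies at B3LYP-D3/TZVP in the gas phase, each side as the set optimised it, each molecule on its own. Ours, on the set's geometries, are the bond orders (Wiberg, IAO basis) and the IAO charges, at B3LYP-D3(BJ)/def2-SVP. The set assigned the saddle point to this reaction with a trained classifier, and it reports no path followed from it at a DFT level.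

What has to be known about the hydrogen is where it sits between the two oxygens. The optimised saddle point, in which the reacting atoms form a ring of six, has H1-O8 at 1.39 Å at the transition state. The forecast of 1.05 Å for H1-O8 was 0.34 Å too short. The other side of the same question is the old bond, and the geometry shows O1-H1 at 1.05 Å. On that length, the forecast of 1.50 Å for O1-H1 was 0.45 Å too long.

How do the two carbon-carbon contacts stand? The same structure has C2-C7 at 2.44 Å and C4-C2 at 2.60 Å. Lengths alone do not say how much bonding is there, and the bond orders speak to that: the bond order of C4-C2 at the transition state, 0.24, is smaller than that of O1-H1, 0.59, and the bond order of C2-C7 at the transition state, 0.32, is larger than that of H1-O8, 0.26.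

How high is the saddle point? The energies come out as a 56.7 kcal/mol barrier above the separate reactants. The blind forecast of 68.0 kcal/mol for the barrier was 11.3 kcal/mol too high. For the two sides against each other the data set has a reaction energy that comes to -5.5 kcal/mol. The way back meets a reverse barrier of 62.2 kcal/mol above the separate products.

What remains is how far each bond has changed at the saddle point. Among the breaking bonds, C4-C2 stands at 75% of its change in bond order at the transition state, and O1-H1 stands at 32% of its change in bond order. Among the forming bonds, C2-C7 stands at 33% of its change in bond order, and H1-O8 stands at 30% of its change in bond order. The four forming and breaking bonds have made 43% of their change in bond order on average. As to the position of the saddle point between the two sides, the blind forecast that the transition state would be late does not hold: this is a central transition state. A second calculation, at the more reliable ωB97M-V/def2-TZVP//B3LYP-D3(BJ)/def2-SVP and with each molecule at its lowest located minimum, gives this step a forward barrier of 70.3 kcal/mol and a reaction energy of -1.3 kcal/mol.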